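The forecaster thought first of the pyridine ring in `[cH:6]1[cH:1][c:10](CCCCO[C@@H]2O[C@H](CO)[C@@H](O)[C@@H]([C@H]2O)O)[n:2][c:12](/C=N/O)[c:11]1[O:5][C:13](C)([CH:4]=[CH2:7])C>>[CH2:7]([CH:4]=[C:13](C)C)[C@@H:6]1[CH:1]=[C:10](CCCCO[C@@H]2O[C@H](CO)[C@@H](O)[C@@H]([C@H]2O)O)[N:2]=[C:12](/C=N/O)[C:11]1=[O:5]`: that ring would give up its aromatic character in the product, and that loss should raise the barrier. In kind, the step is the Claisen rearrangement of an allyl aryl ether. In the reactant O5 links C11 of the pyridine ring to C13, a tertiary carbon with two methyl groups and the vinyl group of C4 and C7. The oxime group stands on C12 and the sugar-bearing chain on C10. Between the drawn structures C13-O5 breaks and C7-C6 forms; C4-C13 rises to a double bond, C7-C4 falls to a single bond, and O5-C11 rises to a double bond. In the product C6 bears a hydrogen and the new carbon chain, and C11 is a ring carbonyl carbon.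

The forecaster reasoned that the two methyl groups on C13 should lower the barrier noticeably. They should weaken the tertiary carbon-oxygen bond and should stabilise the partial positive charge and radical character expected at C13. An unsubstituted allyl aryl ether would have a higher barrier on this reckoning. The forecaster judged that the electron-poor ring with its oxime group should have only a small effect, and the remote sugar-bearing chain should matter little as well.

The forecaster pictured a dissociative saddle point with bond breaking ahead of bond making. The tertiary centre should strengthen that character, and C13-O5 should be stretched well beyond its normal length. C7-C6 should be somewhat longer than C13-O5 because C6 would give up its aromatic character reluctantly. The two fragments should be only loosely joined at the transition state.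

Behind both energies and geometries stands a neural network potential, OrbMol v2. Numbers mean gas-phase electronic energy, measured from the path's first minimum. The calculation arrives at a 34.8 kcal/mol barrier. The blind guess of 31.0 kcal/mol for the barrier lies 3.8 kcal/mol under the calculated value. Next comes a reaction energy of 12.5 kcal/mol, between the path's two minima. The barrier rests on one starting conformer.

Now the geometry. The breaking bond is C13-O5. The reactant has C13-O5 of length 1.47 Å at the path's start, and the saddle point shows C13-O5 at 2.28 Å at the transition state. The guess of 2.28 Å for C13-O5 is exactly the calculated value.

GFN2-xTB supplied the Wiberg bond orders. At O5 stand a bond order of 0.18 for C13-O5 in the transition structure and a bond order of 1.53 for O5-C11. Across C13, C4 and C7 lie a bond order of 1.43 for C4-C13 and a bond order of 1.47 for C7-C4. The ring bonds at C11 show a bond order of 1.17 for C11-C6 and a bond order of 1.10 for C11-C12. Around C1 stand a bond order of 1.30 for C6-C1 and a bond order of 1.50 for C1-C10. The two ring bonds at N2 have a bond order of 1.29 for C10-N2 and a bond order of 1.51 for N2-C12. The new bond carries a bond order of 0.31 for C7-C6.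

The product has C7-C6 of length 1.56 Å at the product end, and the saddle point shows C7-C6 of length 2.20 Å at the transition state. The guess of 2.42 Å for C7-C6 is 0.22 Å longer than the calculated value. The potential imitates ωB97M-V with def2-TZVPD. A correction fitted to DFT on related steps lowered the energy of the saddle point by three tenths of a kcal/mol.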